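The case consists of the (methoxycarbonyl)methyl member, `COC(=O)C[N+:3]([B-:9](Cl)(Cl)[CH2:2][CH:5]=[CH2:8])=[CH2:7]>>COC(=O)C[N:3]([B:9](Cl)Cl)[CH2:7][CH2:8][CH:5]=[CH2:2]`, and the tert-butyl member, `CC(C)(C)[N+:3]([B-:9](Cl)(Cl)[CH2:2][CH:5]=[CH2:8])=[CH2:7]>>CC(C)(C)[N:3]([B:9](Cl)Cl)[CH2:7][CH2:8][CH:5]=[CH2:2]`.

One class holds both reactions shown: taken from left to right as drawn, either one is a transfer of the allyl group from boron to the imine carbon within the adduct of an allylborane with an imine, over a ring of six, giving an aminoborane.

The single change between the two structures is the group on N3: a (methoxycarbonyl)methyl group in the (methoxycarbonyl)methyl member, a tert-butyl group in the tert-butyl member. That group is bonded directly to N3 on both sides of each reaction, and N3 is itself an atom whose bonds change. On the left-hand side of both reactions stands the adduct: N3 carries a positive formal charge and a double bond to the methylene carbon C7, while B9 carries a negative formal charge, two chlorines and the allyl group, joined through C2. On the right-hand side stands the aminoborane, with no formal charge on N3 or B9, a three-coordinate B9, and a four-carbon chain C7, C8, C5, C2 on N3. The right-hand side has a new bond, C8-C7, that is absent on the left-hand side, and C2-B9 is gone. C8-C5 drops to a single bond, C5-C2 rises to a double bond, and N3-C7 drops to a single bond.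

Either member's reaction energy is a difference between the reactant and the product, each at its lowest located minimum: right-hand side less left-hand side; only the medium changes; the reaction energies stay electronic and at B3LYP-D3(BJ)/def2-SVP; reaction energies are ranked with their signs, the more negative being the lower, and not ranked at 1.0 kcal/mol or less apart; reactants and products keep their gas-phase structures, and the solvent model is applied to these in a single-point calculation. The (methoxycarbonyl)methyl member's reaction energy in the gas phase amounts to -22.9 kcal/mol, the tert-butyl member's to -17.8 kcal/mol; the (methoxycarbonyl)methyl member's reaction energy is the lower of the two, by 5.1 kcal/mol. In a conductor-like polarizable continuum model of acetonitrile the (methoxycarbonyl)methyl member shows a reaction energy of -17.3 kcal/mol, the tert-butyl member one of -12.7 kcal/mol; the (methoxycarbonyl)methyl member's reaction energy is the lower of the two, by 4.6 kcal/mol. Subtracting the (methoxycarbonyl)methyl member's reaction energy from the tert-butyl member's gives the energy of a formal exchange: the tert-butyl member's reaction forwards, the (methoxycarbonyl)methyl member's backwards. Between the gas phase and the conductor-like model of acetonitrile the shifts in reaction energy are +5.6 kcal/mol for the (methoxycarbonyl)methyl member, +5.1 kcal/mol for the tert-butyl member; the difference between the two changes by 0.5 kcal/mol, from +5.1 kcal/mol to +4.6 kcal/mol. The count for this class covers 182 pairs built from 134 reactions: a reaction energy shifts by 5.5 kcal/mol in the median, a difference by 0.6 kcal/mol (sizes only); eight in ten differences change by 1.2 kcal/mol at most; a lower member can be named in the gas phase in 102 pairs: in the conductor-like model of acetonitrile the same member is lower in 86, the other in none, and the call is too close in 16; this pair was itself counted for the class. If a further pair from the class is to be judged, the difference in the conductor-like model of acetonitrile can be put equal to the one in the gas phase, a rule that is off by 1.2 kcal/mol or less eight times out of ten; of the 102 ranked pairs the ranking survives in 86; single reaction energies are shifted at least twice as much, 5.5 kcal/mol against 0.6 kcal/mol in the median; the 1.2 kcal/mol reflects how the differences scatter, not how accurate the continuum model is. In this pair the difference changes by 0.5 kcal/mol, within the rule's 1.2 kcal/mol; in the gas phase as in the conductor-like model of acetonitrile, the lower reaction energy belongs to the (methoxycarbonyl)methyl member.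

How often such an estimate holds was counted on some computed cases of the class; for further cases it may hold less often.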